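On seeing `C=C[N@+:2]1(C)[CH-:1][C@@H:5]1C(=O)O`, the forecaster thought of a small ring that should open readily. The drawn reactant is a three-membered ring of N2, C1 and C5. N2 carries a formal positive charge together with a methyl and a vinyl group, C1 carries a formal negative charge, and C5 bears the carboxylic acid group. In the drawn product `C=C[N:2](C)/[CH:1]=[CH:5]/C(=O)O` the ring is gone: N2-C5 breaks, C1-C5 rises to a double bond, and both formal charges have disappeared.

The forecaster reasoned that the electron pair of the breaking bond would stay with nitrogen. It reasoned that the lone pair on C1 would turn toward C5 to build the new double bond. To the forecaster, several things should push in one direction: the opening of the small ring, the cancelling of two opposite formal charges on neighbouring atoms, and the creation of a conjugated chain running from nitrogen to the acid group. The forecaster argued that the acid group on C5 would steady whatever negative character might develop there while the bond to nitrogen was still partly intact. The methyl and vinyl groups on N2 were expected to stand in the way of nothing. A step that releases a great deal of energy should, the forecaster inferred, cross a low barrier. The forecaster concluded that the transition state would look like the reactant, and that N2-C5 would be stretched only partway from its ring value.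

The geometry comes first, and the question is how long the breaking bond is at the two relevant points. The optimised ring has an N2-C5 distance of 1.49 Å at the reactant end of the path, and the saddle point, whose reacting atoms form a ring of three atoms, shows an N2-C5 distance of 1.77 Å at the transition state. For this distance, the forecast of 1.95 Å for N2-C5 came out 0.18 Å too long. The saddle point is characterised by a single imaginary frequency of 641i cm-1, and the path runs in one stage.

How much bonding remains at that point is a separate question from the distance. A definition is needed here: by bond order is meant the Wiberg bond order in the IAO basis, by charge the IAO charge, at B3LYP-D3(BJ)/def2-SVP. The calculation finds a bond order of 0.58 for N2-C5 at the transition state, beside a bond order of 1.26 for C1-C5 and a bond order of 0.90 for N2-C1. Expressed as progress along the path, N2-C5 stands at 36% of its change in bond order. The charges on the two atoms that part can be followed along the same stretch. In the reactant the analysis assigns N2 with a charge of 0.04 e at the reactant end of the path and C5 with a charge of -0.08 e; the saddle point has N2 with a charge of 0.00 e at the transition state and C5 with a charge of -0.02 e. On the position of the saddle point along the path, the blind forecast that the transition state would be early holds: this is an early transition state.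

The energies remain, and they need a convention: barriers are counted from the minimum at the reactant end of the path; unless something else is named they are given in electronic energy, in the gas phase, at ωB97M-V/def2-TZVP//B3LYP-D3(BJ)/def2-SVP. Between ring and open chain lies a -76.3 kcal/mol reaction energy in electronic energy between the minima at the two ends of the path at ωB97M-V/def2-TZVP//B3LYP-D3(BJ)/def2-SVP in the gas phase. The climb to the saddle point comes out as a 14.3 kcal/mol barrier in electronic energy above the minimum at the reactant end of the path at ωB97M-V/def2-TZVP//B3LYP-D3(BJ)/def2-SVP in the gas phase. The blind forecast of 8.0 kcal/mol for the barrier in electronic energy above the minimum at the reactant end of the path at ωB97M-V/def2-TZVP//B3LYP-D3(BJ)/def2-SVP in the gas phase came out 6.3 kcal/mol too low.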